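We begin with what sits on the reacting atoms of `N#CC/[CH:4]=[CH:9]\[CH2:5][O:3][C:8](C(F)(F)F)=[NH:7]`. C8 carries the trifluoromethyl group, a single bond to O3 and a double bond to N7. C4 carries the cyanomethyl group and is double-bonded to C9. C5 is a methylene end between C9 and O3. On the board the whole step is `N#CC/[CH:4]=[CH:9]\[CH2:5][O:3][C:8](C(F)(F)F)=[NH:7]>>N#CC[C@H:4]([CH:9]=[CH2:5])[NH:7][C:8](C(F)(F)F)=[O:3]`.

As drawn, from left to right, this step is a [3,3]-sigmatropic rearrangement of an allylic imidate to an amide (the Overman type).

As drawn, N7-C4 forms and O3-C5 breaks. C9-C4 drops to a single bond and C5-C9 rises to a double bond. N7-C8 drops to a single bond and C8-O3 rises to a double bond. The calculation finds a chair at the saddle point, with the reacting atoms in a ring of six atoms.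

The forecaster reasoned that the amide would be much more stabilising than the imidate. The forecaster thought the trifluoromethyl group would make N7 less nucleophilic and would raise the barrier somewhat. It reasoned that the cyanomethyl group on C4 would slightly destabilise positive character there. The forecaster concluded that the step would need a thermal barrier and would end below the reactant.

Now we need an energy. The level is ωB97M-V/def2-TZVP//B3LYP-D3(BJ)/def2-SVP in the gas phase, the energies are given in electronic energy and a barrier is counted from the reactant at its lowest located minimum, unless something else is named. For the climb, the calculation gives a 40.4 kcal/mol barrier in electronic energy above the reactant at its lowest located minimum at ωB97M-V/def2-TZVP//B3LYP-D3(BJ)/def2-SVP in the gas phase. As to that climb, the blind forecast of 28.0 kcal/mol for the barrier in electronic energy above the reactant at its lowest located minimum at ωB97M-V/def2-TZVP//B3LYP-D3(BJ)/def2-SVP in the gas phase proved 12.4 kcal/mol too low.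

From where else can we count? The path itself has a minimum on the reactant side, a starting point of its own. From that zero we have a 40.4 kcal/mol barrier in electronic energy above the minimum at the reactant end of the path at ωB97M-V/def2-TZVP//B3LYP-D3(BJ)/def2-SVP in the gas phase.

Now the level of theory. Keeping the structures of the saddle point and of the minima on both sides as B3LYP-D3(BJ)/def2-SVP gave them, the barrier in electronic energy above the reactant at its lowest located minimum in the gas phase is 35.5 kcal/mol at B3LYP-D3(BJ)/def2-SVP, 33.8 kcal/mol at B3LYP-D3(BJ)/6-31G(d), 34.6 kcal/mol at B3LYP-D3(BJ)/def2-TZVP, 41.3 kcal/mol at ωB97X-D/def2-TZVP and 40.4 kcal/mol at ωB97M-V/def2-TZVP. We take each move in turn. Going from B3LYP-D3(BJ)/def2-SVP to B3LYP-D3(BJ)/6-31G(d)//B3LYP-D3(BJ)/def2-SVP, in electronic energy in the gas phase, lowers the barrier, counted from the reactant at its lowest located minimum, by 1.7 kcal/mol. Next, going from B3LYP-D3(BJ)/def2-SVP to B3LYP-D3(BJ)/def2-TZVP//B3LYP-D3(BJ)/def2-SVP, in electronic energy in the gas phase, moves the barrier, counted from the reactant at its lowest located minimum, by 0.9 kcal/mol: the two values count as about the same. Then, going from B3LYP-D3(BJ)/def2-SVP to ωB97X-D/def2-TZVP//B3LYP-D3(BJ)/def2-SVP, in electronic energy in the gas phase, raises the barrier, counted from the reactant at its lowest located minimum, by 5.8 kcal/mol.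

Where does the step lead? The step ends with a -17.5 kcal/mol reaction energy in electronic energy between the reactant and the product, each at its lowest located minimum at ωB97M-V/def2-TZVP//B3LYP-D3(BJ)/def2-SVP in the gas phase. The path has a -13.8 kcal/mol reaction energy in electronic energy between the minima at the two ends of the path at ωB97M-V/def2-TZVP//B3LYP-D3(BJ)/def2-SVP in the gas phase. The calculation also has a -15.0 kcal/mol reaction energy in electronic energy between the minima at the two ends of the path at B3LYP-D3(BJ)/def2-SVP in the gas phase. The blind forecast of -18.0 kcal/mol for the reaction energy in electronic energy between the reactant and the product, each at its lowest located minimum at ωB97M-V/def2-TZVP//B3LYP-D3(BJ)/def2-SVP in the gas phase proved 0.5 kcal/mol too low, which counts as a hit.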